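The structures `COC(=O)[N:2]=[N+:1]=[N-:7].CC(=O)N(C)[CH:5]=[CH2:4]>>COC(=O)[N:2]1[N:1]=[N:7][C@H:5](N(C)C(C)=O)[CH2:4]1` place an ester group on N2, at one end of the azide's three nitrogens N2, N1 and N7, and N7 at the other end carries no substituent. In the alkene, C5 bears an amide nitrogen that also carries a methyl group and an acetyl group, and C4 is a bare methylene end. N2-C4 and N7-C5 are the two new bonds, and they close a five-membered ring. C4-C5 and N1-N2 each drop to a single bond.

The step drawn here, read from left to right, is a 1,3-dipolar cycloaddition of an azide to an alkene.

The forecaster mistakenly reasoned that the ester group would make N2 the electrophilic end of the azide, though that end is in fact the unsubstituted N7. It expected the amide nitrogen on C5 to push electron density onto C4. On that view of N2, this pairing should pull the barrier under that of an unactivated azide adding to a plain alkene. The forecaster thought an uneven, partly charge-separated transition state would lower it further. The forecaster expected a cost in return from bending the azide and from conjugation lost in both partners. For the reaction energy, the forecaster reasoned that two new sigma bonds in place of the pi systems should make the change strongly favourable. It expected the lost conjugation to trim that gain.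

For the numbers that come next, unless the sentence names something else, read every energy as electronic energy at ωB97M-V/def2-TZVP on geometries from B3LYP-D3(BJ)/def2-SVP in the gas phase and every barrier as measured from the separated molecules. The calculation finds a saddle point with a barrier of 25.1 kcal/mol above the separated molecules, in electronic energy at ωB97M-V/def2-TZVP//B3LYP-D3(BJ)/def2-SVP in the gas phase. The blind forecast of 15.0 kcal/mol for the barrier in electronic energy above the separated molecules at ωB97M-V/def2-TZVP//B3LYP-D3(BJ)/def2-SVP in the gas phase lies 10.1 kcal/mol under the calculated value.

Electronic energy is only the starting kind of energy for this saddle point. Zero-point energy is the vibrational energy that a molecule keeps even in its lowest quantum state. With that term, the saddle point shows a barrier of 25.8 kcal/mol above the separated molecules, in electronic energy with zero-point energy at ωB97M-V/def2-TZVP//B3LYP-D3(BJ)/def2-SVP in the gas phase. Enthalpy gives a barrier of 25.5 kcal/mol above the separated molecules, in enthalpy at ωB97M-V/def2-TZVP//B3LYP-D3(BJ)/def2-SVP in the gas phase. The step to free energy brings a barrier of 38.0 kcal/mol above the separated molecules, in free energy (harmonic, 1 atm) at ωB97M-V/def2-TZVP//B3LYP-D3(BJ)/def2-SVP in the gas phase. Going from electronic energy to free energy (harmonic, 1 atm) at B3LYP-D3(BJ)/def2-SVP in the gas phase raises the barrier, counted from the separated molecules, by 12.9 kcal/mol. The low-mode treatment gives a barrier of 39.4 kcal/mol above the separated molecules, in free energy (low modes after Grimme, 1 atm) at ωB97M-V/def2-TZVP//B3LYP-D3(BJ)/def2-SVP in the gas phase. The standard state remains as a final choice, with a barrier of 36.1 kcal/mol above the separated molecules, in free energy (harmonic, 1 M) at ωB97M-V/def2-TZVP//B3LYP-D3(BJ)/def2-SVP in the gas phase in the harmonic treatment. The low-mode counterpart is a barrier of 37.5 kcal/mol above the separated molecules, in free energy (low modes after Grimme, 1 M) at ωB97M-V/def2-TZVP//B3LYP-D3(BJ)/def2-SVP in the gas phase.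

What remains is where the step leads. The path ends with a reaction energy of -21.5 kcal/mol between the minima at the two ends of the path, in electronic energy at ωB97M-V/def2-TZVP//B3LYP-D3(BJ)/def2-SVP in the gas phase. The geometry method itself gives a reaction energy of -15.7 kcal/mol between the minima at the two ends of the path, in electronic energy at B3LYP-D3(BJ)/def2-SVP in the gas phase. The calculation also yields a reaction energy of -27.3 kcal/mol between the separate, relaxed molecules of the two sides, in electronic energy at ωB97M-V/def2-TZVP//B3LYP-D3(BJ)/def2-SVP in the gas phase. The blind forecast of -30.0 kcal/mol for the reaction energy in electronic energy between the separate, relaxed molecules of the two sides at ωB97M-V/def2-TZVP//B3LYP-D3(BJ)/def2-SVP in the gas phase lies 2.7 kcal/mol under the calculated value.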